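Study notes on a pyrone step. In `O=c1o[cH:5][cH:8][cH:6][cH:3]1`, C3 is bonded to the carbon of the ring carbonyl group and C5 is bonded to the ring oxygen. In `CC(=O)[C:7](C)=[CH2:9]`, C7 carries a methyl group and an acetyl group, and C9 is a bare methylene end joined to it by the double bond.

The step as drawn: `O=c1o[cH:5][cH:8][cH:6][cH:3]1.CC(=O)[C:7](C)=[CH2:9]>>CC(=O)[C@:7]1(C)[C@H:5]2OC(=O)[C@H:3]([CH:6]=[CH:8]2)[CH2:9]1`.

The step drawn here, read from left to right, is a Diels-Alder reaction of a 2-pyrone with an alkene.

C3-C9 and C5-C7 are the new bonds, C6-C8 rises to a double bond and C9-C7 drops to a single bond.

Before any numbers, here is how a forecaster reasoned from the structures alone. The forecaster reasoned that the ring oxygen would make C5 the most nucleophilic end of the diene (a mistake, as that oxygen makes the far end, C3, the nucleophilic one) and that the acetyl group would make C9 the electrophilic end of the alkene. That mistaken pairing would favour C5 bonding to C9, so the forecaster judged the drawn connection to be the less favourable match. The forecaster expected a cost from building the quaternary centre at C7 against the substituted C5, and it expected a further cost from disrupting the delocalized ring. On the same mistaken view of the diene's polarity, the carbonyl group on C3 should make that end a poorer partner, though C3 is probably the better match for C9. The forecaster concluded that the barrier would lie above that of a plain diene with a plain enone. The forecaster thought the s-cis arrangement would keep the barrier from climbing further. The reaction should release energy since two pi bonds would be traded for two sigma bonds. The forecaster expected less release than for a plain diene with a plain enone, because the delocalized ring would be disrupted and a bridged bicycle would form.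

Now the energies. What follows is electronic energy at ωB97M-V/def2-TZVP on geometries from B3LYP-D3(BJ)/def2-SVP in the gas phase, with each barrier counted from the separated molecules, wherever nothing else is named.

How high is the saddle point? The transition state, with the acetyl carbonyl group s-cis to the reacting double bond beside it, comes out with an 18.2 kcal/mol barrier at ωB97M-V/def2-TZVP//B3LYP-D3(BJ)/def2-SVP in the gas phase, in electronic energy, above the separated molecules.

The blind forecast of 25.0 kcal/mol for the barrier in electronic energy above the separated molecules at ωB97M-V/def2-TZVP//B3LYP-D3(BJ)/def2-SVP in the gas phase proved 6.8 kcal/mol too high.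

Same saddle point, other levels. The barrier in electronic energy above the separated molecules in the gas phase, always with the saddle point and the minima on both sides as optimised at B3LYP-D3(BJ)/def2-SVP, comes to 13.3 kcal/mol at B3LYP-D3(BJ)/def2-SVP, 25.3 kcal/mol at B3LYP/6-31G(d), 13.5 kcal/mol at B3LYP-D3(BJ)/6-31G(d), 18.4 kcal/mol at ωB97X-D/6-311+G(d,p) and 18.2 kcal/mol at ωB97M-V/def2-TZVP.

Taking the shifts one at a time, in electronic energy in the gas phase, the change from B3LYP-D3(BJ)/def2-SVP to B3LYP/6-31G(d)//B3LYP-D3(BJ)/def2-SVP raises the barrier, counted from the separated molecules, by 12.0 kcal/mol.

Next, in electronic energy in the gas phase, the change from B3LYP-D3(BJ)/def2-SVP to B3LYP-D3(BJ)/6-31G(d)//B3LYP-D3(BJ)/def2-SVP moves the barrier, counted from the separated molecules, by 0.2 kcal/mol: the two values count as about the same.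

Last, in electronic energy in the gas phase, the change from B3LYP-D3(BJ)/def2-SVP to ωB97X-D/6-311+G(d,p)//B3LYP-D3(BJ)/def2-SVP raises the barrier, counted from the separated molecules, by 5.1 kcal/mol.

Where does the step lead?

The path has a -15.1 kcal/mol reaction energy at B3LYP-D3(BJ)/def2-SVP in the gas phase, in electronic energy, between the minima at the two ends of the path.

The step has a -22.5 kcal/mol reaction energy at ωB97M-V/def2-TZVP//B3LYP-D3(BJ)/def2-SVP in the gas phase, in electronic energy, between the minima at the two ends of the path.

The two sides have a -27.9 kcal/mol reaction energy at ωB97M-V/def2-TZVP//B3LYP-D3(BJ)/def2-SVP in the gas phase, in electronic energy, between the separate, relaxed molecules of the two sides.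

The blind forecast of -21.0 kcal/mol for the reaction energy in electronic energy between the separate, relaxed molecules of the two sides at ωB97M-V/def2-TZVP//B3LYP-D3(BJ)/def2-SVP in the gas phase proved 6.9 kcal/mol too high.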